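Which bonds have to form and which have to break in `[CH:6]#[N+:1][NH-:9].CC(C)N(C)[C:5]#[N:3]>>CC(C)N(C)[c:5]1[nH:9][n:1][cH:6][n:3]1`? C6-N3 and N9-C5 form, and none breaks as drawn.

The step drawn here, read from left to right, is a 1,3-dipolar cycloaddition of a nitrile imine to a cyano group.

What does each molecule bring to these bonds? The nitrile imine `[CH:6]#[N+:1][NH-:9]` is a chain of three atoms. C6 carries one hydrogen and a triple bond to N1, N1 carries the positive charge, and N9 carries one hydrogen and the negative charge. Its partner `CC(C)N(C)[C:5]#[N:3]` holds the cyano group, with C5 triple-bonded to N3. C5 also bears an amino nitrogen, and that nitrogen carries a methyl group and an isopropyl group.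

Which end meets which? The carbon end of the chain, C6, bonds to the nitrogen of the cyano group, N3. The nitrogen end of the chain, N9, bonds to the carbon of the cyano group, C5, the atom with the amino substituent.

What becomes of the triple bonds? C6-N1 drops to a double bond, and N3-C5 drops to a double bond.

What stands at the end? The product `CC(C)N(C)[c:5]1[nH:9][n:1][cH:6][n:3]1` is a triazole with no formal charges, a five-membered ring of C5, N9, N1, C6 and N3, and its amino nitrogen stands on C5, between N3 and N9.

A solvent model enters by single points alone, on the geometries optimised in the gas phase; the level is B3LYP-D3(BJ)/def2-SVP throughout, and the kind of energy is electronic; a barrier is counted from the separated molecules.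

For this step a barrier of 5.6 kcal/mol in the gas phase stands beside one of 8.7 kcal/mol in a conductor-like polarizable continuum model of toluene, a shift of +3.1 kcal/mol with the change of medium.

Across the 48 steps counted in this class, the median shift of the barrier is +2.1 kcal/mol; eight of ten lie between +1.2 kcal/mol and +2.6 kcal/mol; this step, itself counted, lies above that span.

As for a further step of this class, add 2.1 kcal/mol to its barrier in the gas phase to estimate the one in the conductor-like model of toluene; that estimate has a margin of 0.9 kcal/mol, the span's greatest distance from the median; the margin is as wide as the shift scatters in the class and says nothing of a model's accuracy.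

Taking this step as the case, 5.6 kcal/mol plus 2.1 kcal/mol is 7.7 kcal/mol, while the conductor-like model of toluene gives 8.7 kcal/mol; the two lie 1.0 kcal/mol apart, outside the margin; the barrier in the gas phase, left as it is, lies 3.1 kcal/mol from the value computed in the conductor-like model of toluene.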